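`c1ccc(/[C:1]([CH:7]=[CH2:6])=[CH:3]/[CH:2]=[CH:10]\[CH3:9])cc1>>c1ccc([C:1](=[CH:7]/[CH3:6])/[CH:3]=[CH:2]\[CH:10]=[CH2:9])cc1`

`CC/[C:1]([CH:7]=[CH2:6])=[CH:3]/[CH:2]=[CH:10]\[CH3:9]>>CC[C:1](=[CH:7]/[CH3:6])/[CH:3]=[CH:2]\[CH:10]=[CH2:9]`

Read from left to right, both reactions drawn here are of one class: each is a [1,7]-sigmatropic hydrogen shift.

The phenyl member and the ethyl member share one backbone: an open chain of seven carbons, running C6, C7, C1, C3, C2, C10, C9. Each starting molecule is a conjugated triene, with its three double bonds at C7-C6, C3-C1 and C10-C2. C6 is a methylene end of the chain and C9 is a methyl end. In both reactions, the H9-C9 bond breaks and the H9-C6 bond forms, which carries one hydrogen from one end of the chain to the other. The double bonds shift along the chain to match. C7-C6, C3-C1 and C10-C2 each drop to a single bond. C1-C7, C2-C3 and C9-C10 each rise to a double bond. The one group that is changed sits on C1: a phenyl ring in the phenyl member, an ethyl chain in the ethyl member. C1 is neither of the two carbons that exchange the hydrogen. It is further off, two bonds from C6 and four bonds from C9. Each product is again a conjugated triene, now with a methyl end at C6 and a methylene end at C9.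

The barriers are given at B3LYP-D3(BJ)/def2-SVP, in the gas phase, all of them; the two barriers have the same kind of zero: the reactant at its lowest located minimum; each structure is optimised at B3LYP-D3(BJ)/def2-SVP, and the harmonic frequencies are computed on it at the same level; at 1.0 kcal/mol or less a gap counts as too close to call; the free energies are for 298.15 K, each molecule taken as an ideal gas at 1 atm. The phenyl member's barrier stands at 23.8 kcal/mol and the ethyl member's at 22.9 kcal/mol in electronic energy: 0.9 kcal/mol apart, and so too close to call. The phenyl member comes to a barrier of 23.1 kcal/mol in free energy, the ethyl member to one of 22.0 kcal/mol, a gap of 1.1 kcal/mol with the ethyl member as the lower. The barriers move by -0.7 kcal/mol for the phenyl member and by -0.9 kcal/mol for the ethyl member between electronic energy and free energy; the gap, the ethyl member's barrier less the phenyl member's, goes from -0.9 kcal/mol to -1.1 kcal/mol: a move of 0.2 kcal/mol. Over 164 counted pairs, made of 66 reactions of this class, the same change of the kind of energy moves a barrier by 0.7 kcal/mol in the median and a pair's gap by 0.3 kcal/mol, sizes without sign; eight of ten gaps move by 0.7 kcal/mol or less; the order that is called in electronic energy, in 102 pairs, stands in free energy in 79, is turned round in none and is too close to call in 23; this pair is among those counted. When a further pair of the class is taken up, take the gap in electronic energy as the estimate of the gap in free energy, usually to within 0.7 kcal/mol; against a gap's 0.3 kcal/mol, a barrier's own median move is 0.7 kcal/mol: twice as much or more; how true the harmonic treatment is lies outside these numbers. The gap of this pair moves by 0.2 kcal/mol, which lies within the 0.7 kcal/mol that covers eight cases of ten; the order of the two is too close to call in electronic energy and called in free energy, with the ethyl member the lower.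

How often such an estimate holds was counted on some computed cases of the class; for further cases it may hold less often.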